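`C[c:4]1[n:3][n:11][cH:5][n:6][n:10]1.C[C:1](C)=[CH2:2]>>C[C@:4]12[N:3]=[N:11][C@H:5]([N:6]=[N:10]1)[C:1](C)(C)[CH2:2]2`

`C[c:4]1[n:3][n:11][cH:5][n:6][n:10]1.C[C:1](C(F)(F)F)=[CH2:2]>>C[C@@:4]12[N:3]=[N:11][C@@H:5]([N:6]=[N:10]1)[C@:1](C)(C(F)(F)F)[CH2:2]2`

Each of the two reactions drawn here, read from left to right, is a Diels-Alder reaction of an azine with an alkene or allene.

One group differs between the two reactions: C1 of the alkene carries two methyl groups in the methyl member, and a methyl group and a trifluoromethyl group in the trifluoromethyl member. In each alkene, C1 is doubly bonded to C2, a methylene end. The azine, the same in both members, is a methyltetrazine: a six-membered ring of two carbon atoms and four nitrogen atoms. Its ring runs C4, N3, N11, C5, N6, N10, with a methyl group on C4 and a hydrogen on C5. In both members two bonds form, C4-C2 and C5-C1, and C2-C1 drops to a single bond. Within the azine ring, C4-N3, C4-N10, N11-C5 and N6-C5 drop to single bonds, while N3-N11 and N10-N6 rise to double bonds. The changed group therefore sits on an atom that gains a bond, and next to C2, the other alkene carbon that gains one. Each product is a bicycle with C4 and C5 as its bridgeheads, joined by three bridges of two atoms each: N3-N11, N10-N6 and C2-C1.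

For either member a barrier is the height above the separated molecules; the numbers compared are electronic energies at B3LYP-D3(BJ)/def2-SVP; the energies in both media rest on the geometries optimised in the gas phase; gaps of 1.0 kcal/mol or less are left uncalled.

The methyl member's barrier stands at 9.8 kcal/mol and the trifluoromethyl member's at 12.0 kcal/mol in the gas phase; the methyl member's is the lower by 2.2 kcal/mol.

In a conductor-like polarizable continuum model of toluene the barrier is 9.4 kcal/mol for the methyl member and 11.9 kcal/mol for the trifluoromethyl member; the gap is 2.5 kcal/mol, and the lower barrier is the methyl member's.

Between the gas phase and the conductor-like model of toluene the two barriers move by -0.4 kcal/mol (the methyl member) and -0.1 kcal/mol (the trifluoromethyl member); the trifluoromethyl member's barrier less the methyl member's makes a gap of +2.2 kcal/mol before the change and of +2.5 kcal/mol after, a move of 0.3 kcal/mol.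

Across 319 counted pairs of 277 reactions in this class, the median size of a barrier's move is 0.5 kcal/mol, that of a gap's move 0.3 kcal/mol; 0.8 kcal/mol or less is the move of eight gaps in ten; 193 of the pairs have a gap that is called in the gas phase: in the conductor-like model of toluene the order is kept in 166 of these, turned round in none and too close to call in 27; this pair is one of those counted.

If a further pair of this class is in question, carry the gap over from the gas phase to the conductor-like model of toluene unchanged and allow 0.8 kcal/mol, which covers eight cases of ten; a barrier by itself moves by 0.5 kcal/mol in the median, more than a gap (0.3 kcal/mol) but less than twice as far; what is counted is what the change of medium does to a pair's gap, not the error of the continuum model.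

With 0.3 kcal/mol, the move of this pair's gap lies within the allowance of 0.8 kcal/mol; the pair's order holds: the methyl member has the lower barrier in the gas phase and in the conductor-like model of toluene.

How often such an estimate holds was counted on some computed cases of the class; for further cases it may hold less often.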